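`CC=[C:1]=[O:7].C[C:6](Cl)=[C:4]=O`

C6-C1, C4-O7, C6-C4, C1-O7: which of these bonds are made, and which are broken? The reaction as drawn is `CC=[C:1]=[O:7].C[C:6](Cl)=[C:4]=O>>C/C=[C:1]1\[O:7][C:4](=O)[C@@:6]1(C)Cl`.

The step drawn here, read from left to right, is a [2+2] cycloaddition of two ketenes to a 4-alkylidene beta-lactone (the diketene type).

What are the two molecules on the left? `CC=[C:1]=[O:7]` is a ketene in which C1 is doubly bonded to O7, and its other double bond runs to a carbon bearing a methyl group. `C[C:6](Cl)=[C:4]=O` is a ketene in which C6 is doubly bonded to C4, and C6 carries a methyl group and a chlorine atom.

What stands on the right? The two have become one molecule, `C/C=[C:1]1\[O:7][C:4](=O)[C@@:6]1(C)Cl`. Its ring has four atoms.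

Which bonds differ between the two sides? C6-C1 forms, and C4-O7 forms. C6-C4 drops to a single bond, and C1-O7 drops to a single bond.

What are the reacting atoms in the product? C6 is a stereocentre, drawn with a defined configuration. C1 bears the exocyclic double bond, O7 is the ring oxygen, and C4 is the carbonyl carbon of the lactone.

Both reaction energies are taken between the separate, relaxed molecules of the two sides, the reactant side's energy being taken off the product side's; the class is one in which two molecules become one; energies, geometries and harmonic frequencies alike come from B3LYP-D3(BJ)/def2-SVP, gas phase; each species counts as an ideal gas at 1 atm, 298.15 K. For this step the calculation gives a reaction energy of -36.2 kcal/mol in electronic energy and of -19.0 kcal/mol in free energy: its correction is +17.2 kcal/mol. +14.5 kcal/mol is the entropy term by itself: two freely moving molecules have become one, which trades translation and rotation for vibration; the remaining +2.7 kcal/mol of the correction comes from zero-point energy and thermal enthalpy. Across all classes, over 22,021 computed steps in which two molecules become one (none larger than 28 non-hydrogen atoms), the median of the corrections is +18.1 kcal/mol and four in five fall between +16.1 kcal/mol and +19.7 kcal/mol; for a step whose class is not counted, that gives: electronic reaction energy plus 18.1 kcal/mol, margin 2.0 kcal/mol. That margin comes from the classes counted, most of them cycloadditions, and does not hold for every class: many steps that join two molecules add only about 15 kcal/mol. The 134 steps counted for this class have their median correction at +17.4 kcal/mol, and four in five of the corrections lie between +16.9 kcal/mol and +18.1 kcal/mol; this step's own correction lies inside that range. The finer rule puts the reaction energy in free energy of a further step of the class at its electronic reaction energy plus 17.4 kcal/mol, margin 0.7 kcal/mol (how far that range reaches from its median); what the margin covers is the correction's spread, not the error of a reaction energy. Worked on this step, the rule by the count of molecules gives -18.1 kcal/mol; computed: -19.0 kcal/mol; 0.9 kcal/mol apart, inside the count's margin of 2.0 kcal/mol. With the class's median instead, -36.2 kcal/mol plus 17.4 kcal/mol makes -18.8 kcal/mol, 0.2 kcal/mol away from the computed -19.0 kcal/mol, inside the class's margin of 0.7 kcal/mol; of the two the class's rule lands nearer.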